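`C[CH:4](C)[C@H:3]1O[C@H:7]1[CH3:1]`

How high is the barrier when this epoxide gives off a hydrogen molecule, and what margin belongs with that figure?

The ring of atoms in which the bonds change has six members at the saddle point, H4, C4, C3, C7, C1 and H1, and it belongs to this reaction: `C[CH:4](C)[C@H:3]1O[C@H:7]1[CH3:1]>>C[C:4](C)=[CH:3]O[CH:7]=[CH2:1].[H][H]`. The bonds that change in this step: a hydrogen-hydrogen bond forms, a carbon-carbon bond breaks, two carbon-hydrogen bonds break and two carbon-carbon single bonds become double bonds; the members of its class, steps that start from one molecule, drawn from two public data sets and recomputed here, share this pattern. The sorting looks at the changing bonds and at which of them share an atom, at nothing beyond in the molecule; the members hold up to 8 non-hydrogen atoms.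

The reactant, `C[CH:4](C)[C@H:3]1O[C@H:7]1[CH3:1]`, is an epoxide: C3 and C7 are bonded to each other and each to the one oxygen, a three-membered ring with both carbons drawn in a defined configuration. C3 bears one hydrogen and an isopropyl group, whose central carbon is C4; C4 carries two methyl groups and H4. C7 bears one hydrogen and a methyl group, C1, and H1 is one of the three hydrogens on C1.

Three bonds break: C3-C7, C4-H4 and C1-H1. H4-H1 forms, and these two hydrogens make up `[H][H]`. C4-C3 rises to a double bond, and C7-C1 rises to a double bond. The other product, `[CH2:1]=[CH:7]O[CH:3]=[C:4](C)C`, is an open-chain ether: the oxygen joins two alkenyl arms, one ending in C4 with its two methyl groups, the other in the methylene end C1.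

B3LYP-D3(BJ)/def2-SVP for energies, geometries and harmonic frequencies alike, an ideal gas at 298.15 K and 1 atm; in this class one molecule passes through the saddle point, and barriers count from the minimum at the reactant end of the path. To the electronic barrier are added the changes in zero-point energy and thermal enthalpy and the entropy term, which is minus the temperature times the change in entropy. In free energy the barrier of this step reads 68.8 kcal/mol, in electronic energy 74.0 kcal/mol: they differ by the correction, -5.2 kcal/mol. 32 steps counted for the class: a median correction of -7.0 kcal/mol, four in five between -8.3 kcal/mol and -5.2 kcal/mol; this step's correction lies at the upper end of that range. On a further step of the class take 7.0 kcal/mol off the electronic barrier and keep a margin of 1.8 kcal/mol: that held in at least four of five counted steps. Here: 67.0 kcal/mol with the median correction, 68.8 kcal/mol by the calculation: 1.8 kcal/mol apart, inside the margin. B3LYP-D3(BJ)/def2-SVP puts this step's electronic barrier too low: on the same geometries ωB97M-V/def2-TZVP gives 81.6 kcal/mol.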